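Look at `C=C/[CH:2]=[N+:1](/C)[O-:8].C1COC(C[C:5]#[CH:3])O1>>C=C[C@H:2]1[N:1](C)[O:8][CH:3]=[C:5]1CC1OCCO1`: the bonds to make are C2-C5 and O8-C3. No atom-to-atom link is lost outright. C2-N1 drops to a single bond, and C5-C3, drawn triple on the left, is drawn double on the right. O8 stays bonded to N1, and C2 stays bonded to N1 as well, so the product carries a ring of five atoms: N1, C2, C5, C3 and O8. C2 keeps its vinyl group and N1 its methyl group, while C5 carries the methylene link to the dioxolane ring and C3 keeps its hydrogen.

As drawn, from left to right, this step is a 1,3-dipolar cycloaddition of a nitrone to an alkyne.

At the saddle point the reacting atoms form a ring of five atoms. That saddle point and the minima on both sides were optimised at B3LYP-D3(BJ)/def2-SVP, and every other level here is a single point on those structures. When I pick up a paper that quotes one barrier for a step like this one, I want to know what stands behind the figure. How much of it belongs to the choice of level? How far does the number differ from one level to the next, for this saddle point?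

Here the level is B3LYP-D3(BJ)/def2-SVP in the gas phase, energies are told in electronic energy and a barrier is measured from the separated molecules, save where something else is named.

Take the shifts before the barriers. Start with the two levels that keep the same functional and change only the basis set.

Set against B3LYP-D3(BJ)/def2-SVP, B3LYP-D3(BJ)/6-31G(d)//B3LYP-D3(BJ)/def2-SVP moves the barrier, counted from the separated molecules, by 0.3 kcal/mol: the two values count as about the same; both barriers are in electronic energy in the gas phase. The second basis set comes next. Set against B3LYP-D3(BJ)/def2-SVP, B3LYP-D3(BJ)/def2-TZVP//B3LYP-D3(BJ)/def2-SVP raises the barrier, counted from the separated molecules, by 6.0 kcal/mol; both barriers are in electronic energy in the gas phase.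

Now the functional changes too, in three single points. One of them uses the basis set of the first single point. Set against B3LYP-D3(BJ)/def2-SVP, M06-2X/6-31G(d)//B3LYP-D3(BJ)/def2-SVP raises the barrier, counted from the separated molecules, by 1.2 kcal/mol; both barriers are in electronic energy in the gas phase. The remaining two share the basis set of the second single point. Set against B3LYP-D3(BJ)/def2-SVP, PBE0-D3(BJ)/def2-TZVP//B3LYP-D3(BJ)/def2-SVP raises the barrier, counted from the separated molecules, by 3.6 kcal/mol; both barriers are in electronic energy in the gas phase. The last one completes the series. Set against B3LYP-D3(BJ)/def2-SVP, ωB97M-V/def2-TZVP//B3LYP-D3(BJ)/def2-SVP raises the barrier, counted from the separated molecules, by 4.5 kcal/mol; both barriers are in electronic energy in the gas phase.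

With the shifts told, the heights themselves come in the same order, opening with the level of the geometry. Keeping the structures of the saddle point and of the minima on both sides as B3LYP-D3(BJ)/def2-SVP gave them, the barrier in electronic energy above the separated molecules in the gas phase is 9.1 kcal/mol at B3LYP-D3(BJ)/def2-SVP, 8.8 kcal/mol at B3LYP-D3(BJ)/6-31G(d), 15.1 kcal/mol at B3LYP-D3(BJ)/def2-TZVP, 10.3 kcal/mol at M06-2X/6-31G(d), 12.7 kcal/mol at PBE0-D3(BJ)/def2-TZVP and 13.6 kcal/mol at ωB97M-V/def2-TZVP.

What about the whole step, product against starting materials? The series opens with a -44.6 kcal/mol reaction energy between the separate, relaxed molecules of the two sides, in electronic energy at B3LYP-D3(BJ)/def2-SVP in the gas phase. Next stands a -45.9 kcal/mol reaction energy between the separate, relaxed molecules of the two sides, in electronic energy at B3LYP-D3(BJ)/6-31G(d)//B3LYP-D3(BJ)/def2-SVP in the gas phase. Then comes a -36.1 kcal/mol reaction energy between the separate, relaxed molecules of the two sides, in electronic energy at B3LYP-D3(BJ)/def2-TZVP//B3LYP-D3(BJ)/def2-SVP in the gas phase. The fourth entry is a -50.9 kcal/mol reaction energy between the separate, relaxed molecules of the two sides, in electronic energy at M06-2X/6-31G(d)//B3LYP-D3(BJ)/def2-SVP in the gas phase. The fifth is a -45.0 kcal/mol reaction energy between the separate, relaxed molecules of the two sides, in electronic energy at PBE0-D3(BJ)/def2-TZVP//B3LYP-D3(BJ)/def2-SVP in the gas phase. The series closes with a -46.1 kcal/mol reaction energy between the separate, relaxed molecules of the two sides, in electronic energy at ωB97M-V/def2-TZVP//B3LYP-D3(BJ)/def2-SVP in the gas phase.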